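How far along its path does the saddle point of this step lie, and where does that stand among steps of the same class?

Start with the drawing, and with what sits on and next to the reacting atoms: `CC(=O)c1ccc(-c2cc[c:5]([N+:6]#[C-:1])cc2)cc1>>CC(=O)c1ccc(-c2cc[c:5]([C:1]#[N:6])cc2)cc1`. The left side is the isocyanide `[C-]#[N+]c1ccc(-c2ccc(C(C)=O)cc2)cc1`, and the right side is the nitrile `CC(=O)c1ccc(-c2ccc(C#N)cc2)cc1`. The step drawn here, read from left to right, is a rearrangement of an isocyanide to a nitrile.

Three atoms carry labels on the drawing, so take them one at a time. C5 is a carbon of a benzene ring. On the left, C5 carries the isocyano group through N6, and C1 is the end atom of that group. N6 and C1 are joined by a triple bond, with a formal positive charge on N6 and a formal negative charge on C1. On the right, C5 carries the cyano group through C1, and N6 is the end atom. C1 and N6 are still joined by a triple bond, and the drawing shows neither atom with a formal charge.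

Now look at the neighbours. Each of the two ring carbons next to C5 bears a hydrogen. The position para to C5 carries a second benzene ring, joined by a single bond. That second ring bears an acetyl group at its own para position. The molecule therefore holds two rings of six carbon atoms each, linked in a line, with the acetyl group at one end and the reacting group at the other.

Next comes the account of the bonds, and two of them change. C5-C1 forms. C5-N6 breaks. The unit made of N6 and C1 stays in one piece on both sides of the arrow, and what differs is which of its two atoms stands on the ring. Both sides hold the same atoms, since nothing joins or leaves, and the two rings, the acetyl group and the hydrogens are drawn alike on the left and on the right. The calculation followed the path from the saddle point down to both of these ends.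

At B3LYP-D3(BJ)/def2-SVP in the gas phase: electronic energies, counted from the minimum at the reactant end of the path; a bond's progress is the share made of its change in Wiberg bond order between the path's two ends. 42.0 kcal/mol is the barrier, -19.3 kcal/mol the reaction energy. The saddle point in numbers: C5-C1 1.63 Å (bond order 0.69) and C5-N6 1.78 Å (bond order 0.45). 61%: so far, on the mean, the two forming and breaking bonds have come at the saddle point; over 195 steps of the class, computed alike, the median is 61%, and the middle eight tenths run from 53% to 62%: this step lies at that median. Over 87 classes computed alike the classes' saddle points lie at a median of 27% in the most downhill third of the classes, by their median reaction energies (-107.9 kcal/mol to -31.5 kcal/mol), of 39% in the middle third and of 51% in the third at the uphill end (-9.5 kcal/mol to +39.7 kcal/mol); this step's class, at -19.3 kcal/mol, stands in the middle third; for related steps textbooks know this direction, the more downhill the earlier the saddle point, as the Hammond postulate.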